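Look at `[CH2:3]=[CH:7][O:4][CH2:5]/[CH:8]=[CH:6]\c1ccccn1` the way the forecaster did, with nothing but the drawing to go on. The forecaster thought at once of six atoms closing into a cycle: C3, C7, O4, C5, C8 and C6. You can read the bookkeeping off the structures yourself. C3-C6 forms and O4-C5 breaks. C7-O4 rises to a double bond and so does C5-C8. C3-C7 drops to a single bond and so does C8-C6. The product is `[CH2:5]=[CH:8][C@@H:6]([CH2:3][CH:7]=[O:4])c1ccccn1`, an aldehyde with a vinyl group and the pyridine ring on C6.

What did the forecaster make of the boat arrangement of these six atoms? The forecaster reasoned that a boat would cost extra energy compared with a chair. It reasoned further that the pyridine ring on C6 could delocalise whatever character builds up on that carbon, so that the barrier should not rise much on account of lost conjugation. From these two thoughts the forecaster concluded where the barrier should lie.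

And the two lengths? The forecaster argued that C6 is the more substituted terminus, so the forming bond should be long at the saddle point. The forecaster thought that the ether bond, giving way to a carbonyl group, should be less stretched. On position, the forecaster reasoned that the reaction should release energy through the new carbonyl group and the new carbon-carbon single bond, and that the transition state should sit near the middle of the path.

Now to the optimised structures, geometry before energy. You start with the new bond: the saddle point has C3-C6 at 2.49 Å at the transition state, against C3-C6 at 1.54 Å at the product end of the path. The blind forecast of 2.35 Å for C3-C6 at the transition state was 0.14 Å too short, which counts as a hit. What about the ether bond? It begins as O4-C5 at 1.42 Å at the reactant end of the path, and the saddle point shows O4-C5 at 2.06 Å at the transition state. For this second distance, the forecast of 1.95 Å for O4-C5 was 0.11 Å too short, which counts as a hit.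

How far have the two bonds come? One convention is needed before you can ask that: the charges are IAO charges and the bond orders are of Wiberg's kind, in the IAO basis, at B3LYP-D3(BJ)/def2-SVP. In those terms C3-C6 stands at 27% of its change in bond order at the transition state, while O4-C5 stands at 65% of its change in bond order. The mean is the figure to keep in view: the two forming and breaking bonds have made 46% of their change in bond order on average. On where the saddle point lies along the path, the blind forecast that the transition state would be central holds: this is a central transition state.

That leaves the height of the climb. A second convention applies here: energies are given in electronic energy at PBE0-D3(BJ)/def2-SVP//B3LYP-D3(BJ)/def2-SVP in the gas phase, unless something else is named, and a barrier is counted from the minimum at the reactant end of the path. Between the two minima the calculation finds a reaction energy in electronic energy between the minima at the two ends of the path at PBE0-D3(BJ)/def2-SVP//B3LYP-D3(BJ)/def2-SVP in the gas phase that comes to -10.9 kcal/mol. Over the boat saddle point you meet a barrier in electronic energy above the minimum at the reactant end of the path at PBE0-D3(BJ)/def2-SVP//B3LYP-D3(BJ)/def2-SVP in the gas phase that comes to 38.2 kcal/mol. As to that height, the blind forecast of 32.0 kcal/mol for the barrier in electronic energy above the minimum at the reactant end of the path at PBE0-D3(BJ)/def2-SVP//B3LYP-D3(BJ)/def2-SVP in the gas phase was 6.2 kcal/mol too low.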